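Notes to self, nitrone step. Groups on the reacting atoms, straight from the drawing of `C=C/[CH:2]=[N+:8](/C)[O-:5].COC[C:3](C)=[CH2:6]>>C=C[C@@H:2]1[N:8](C)[O:5][CH2:6][C@:3]1(C)COC`: C2 carries a vinyl group and one hydrogen and is double-bonded to N8, which carries a methyl group and O5. N8 has a formal plus charge, O5 a formal minus. On the other partner, C3 carries a methyl group and a methoxymethyl group, and C6 is a bare methylene end.

Two bonds form, C2-C3 and O5-C6. C2-N8 drops to a single bond, and C3-C6 drops to a single bond. The product is a neutral ring of five atoms, running C2, C3, C6, O5, N8, with the vinyl group still on C2 and both groups still on C3.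

The step drawn here, read from left to right, is a 1,3-dipolar cycloaddition of a nitrone to an alkene.

The saddle point and the minima on both sides were optimised at B3LYP-D3(BJ)/def2-SVP. The saddle point is endo, with methyl as the reference group on the alkene, and its reacting atoms form a ring of five atoms. Every other level here is a single point on those structures. Two things are open. How high is the barrier at each level? And how far does each level stand from the one that supplied the geometries?

For the convention: the level is B3LYP-D3(BJ)/def2-SVP in the gas phase, the energies are given in electronic energy and a barrier is counted from the separated molecules, unless something else is named. The starting number is a barrier of 15.0 kcal/mol in electronic energy above the separated molecules at B3LYP-D3(BJ)/def2-SVP in the gas phase. Keeping the functional's name and changing the basis set, the calculation arrives at a barrier of 21.0 kcal/mol in electronic energy above the separated molecules at B3LYP-D3(BJ)/def2-TZVP//B3LYP-D3(BJ)/def2-SVP in the gas phase. A second functional brings a barrier of 18.2 kcal/mol in electronic energy above the separated molecules at M06-2X/6-311+G(d,p)//B3LYP-D3(BJ)/def2-SVP in the gas phase. The same name on another basis set brings a barrier of 20.6 kcal/mol in electronic energy above the separated molecules at M06-2X/def2-TZVP//B3LYP-D3(BJ)/def2-SVP in the gas phase. A third functional on that basis set has a barrier of 19.5 kcal/mol in electronic energy above the separated molecules at ωB97M-V/def2-TZVP//B3LYP-D3(BJ)/def2-SVP in the gas phase. A fourth, on that basis set again, has a barrier of 22.1 kcal/mol in electronic energy above the separated molecules at ωB97X-D/def2-TZVP//B3LYP-D3(BJ)/def2-SVP in the gas phase.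

Now the two ends of the step, in the same order. The starting entry is a reaction energy of -22.3 kcal/mol in electronic energy between the separate, relaxed molecules of the two sides at B3LYP-D3(BJ)/def2-SVP in the gas phase. Next comes a reaction energy of -14.6 kcal/mol in electronic energy between the separate, relaxed molecules of the two sides at B3LYP-D3(BJ)/def2-TZVP//B3LYP-D3(BJ)/def2-SVP in the gas phase. The second functional has a reaction energy of -28.3 kcal/mol in electronic energy between the separate, relaxed molecules of the two sides at M06-2X/6-311+G(d,p)//B3LYP-D3(BJ)/def2-SVP in the gas phase. On its other basis set there is a reaction energy of -25.8 kcal/mol in electronic energy between the separate, relaxed molecules of the two sides at M06-2X/def2-TZVP//B3LYP-D3(BJ)/def2-SVP in the gas phase. The third functional has a reaction energy of -28.2 kcal/mol in electronic energy between the separate, relaxed molecules of the two sides at ωB97M-V/def2-TZVP//B3LYP-D3(BJ)/def2-SVP in the gas phase. The fourth closes the series with a reaction energy of -23.4 kcal/mol in electronic energy between the separate, relaxed molecules of the two sides at ωB97X-D/def2-TZVP//B3LYP-D3(BJ)/def2-SVP in the gas phase.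

Back to the barrier, this time as distances from the geometry's level, same order again. For the change of basis set, with B3LYP-D3(BJ)/def2-SVP as the reference, B3LYP-D3(BJ)/def2-TZVP//B3LYP-D3(BJ)/def2-SVP gives a barrier, counted from the separated molecules, that is 6.0 kcal/mol higher, in electronic energy in the gas phase. For the second functional, with B3LYP-D3(BJ)/def2-SVP as the reference, M06-2X/6-311+G(d,p)//B3LYP-D3(BJ)/def2-SVP gives a barrier, counted from the separated molecules, that is 3.2 kcal/mol higher, in electronic energy in the gas phase. On its other basis set, with B3LYP-D3(BJ)/def2-SVP as the reference, M06-2X/def2-TZVP//B3LYP-D3(BJ)/def2-SVP gives a barrier, counted from the separated molecules, that is 5.6 kcal/mol higher, in electronic energy in the gas phase. For the third functional, with B3LYP-D3(BJ)/def2-SVP as the reference, ωB97M-V/def2-TZVP//B3LYP-D3(BJ)/def2-SVP gives a barrier, counted from the separated molecules, that is 4.5 kcal/mol higher, in electronic energy in the gas phase. And for the fourth, with B3LYP-D3(BJ)/def2-SVP as the reference, ωB97X-D/def2-TZVP//B3LYP-D3(BJ)/def2-SVP gives a barrier, counted from the separated molecules, that is 7.1 kcal/mol higher, in electronic energy in the gas phase.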